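`N#Cc1ccc([C@H:7]2[CH2:2][CH:1]=[N:4]2)cc1`

The bond C2-C7 breaks, C2-C1 rises to a double bond, N4-C7 rises to a double bond, and C1-N4 drops to a single bond, all in the same step of the reaction `N#Cc1ccc([C@H:7]2[CH2:2][CH:1]=[N:4]2)cc1>>N#Cc1ccc(/[CH:7]=[N:4]\[CH:1]=[CH2:2])cc1`. All four atom pairs are neighbours in the reactant, and the hydrogens stay on the carbons that carry them.

The reactant, `N#Cc1ccc([C@H]2CC=N2)cc1`, holds a four-membered ring of three carbons and one nitrogen. In the labelled structure, `N#Cc1ccc([C@H:7]2[CH2:2][CH:1]=[N:4]2)cc1`, the ring runs C7, C2, C1, N4 and closes back on C7. C7 is the saturated ring carbon on nitrogen and the stereocentre of the molecule as drawn; it bears one hydrogen and a phenyl ring. That phenyl ring carries a cyano group para to C7. C2 is a methylene group between C7 and C1. C1 bears one hydrogen, and N4 bears no group at all beyond its two ring neighbours. The phenyl ring on C7 is thus the one substituent of the ring.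

The product, `C=C/N=C\c1ccc(C#N)cc1`, labelled `N#Cc1ccc(/[CH:7]=[N:4]\[CH:1]=[CH2:2])cc1`, is an open chain, and the phenyl ring is the one ring left in it. Along the chain the atoms run C7, N4, C1, C2. The phenyl ring stays on C7, with the cyano group still para to it and unchanged, and C7 still bears its hydrogen. The stereocentre of the reactant has no counterpart in the product. N4 stands inside the chain, C1 bears its hydrogen, and C2 is now the terminal methylene end. As drawn, the phenyl ring and C1 lie cis across the carbon-nitrogen double bond at C7.

This reaction's class has a card, which rests on 44 reactions of our own computing; each is, as drawn, a four-electron ring opening of a 1-azetine, and has a path that joins its two ends; all of them are computed here along the path that forms the new carbon-nitrogen double bond in the (Z) form, and start from a 1-azetine with a group at position 4, the saturated carbon on nitrogen. Energies are electronic energies at ωB97M-V/def2-TZVP//B3LYP-D3(BJ)/def2-SVP in the gas phase; a barrier counts from the minimum at the reactant end of the path. On the card the middle eight tenths of the barriers run from 35.7 kcal/mol to 42.9 kcal/mol, around a median of 39.2 kcal/mol. As an estimate for a member left out, the median of the others has a mean absolute error of 1.9 kcal/mol; for 68% of the members it lies within two kcal/mol. Made without this reaction, the estimate is 39.2 kcal/mol. Calculated, the barrier is 39.0 kcal/mol. This barrier lies inside the span in which eight of ten of the card's barriers lie. The estimate missed by 0.2 kcal/mol, too high; that is smaller than the card's mean error of 1.9 kcal/mol. At the saddle point, for C2-C7 the card's middle eight tenths run from 2.13 Å to 2.17 Å, the card's estimate is 2.16 Å, the calculated length 2.16 Å. Judged by how far the bond changes have come, the transition state is central.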